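For the step `C[c:11]1[n:7][n:10][cH:2][n:6][n:5]1.C1CC1[CH:9]=[CH2:1]>>C[C@@:11]12[N:7]=[N:10][C@@H:2]([N:6]=[N:5]1)[CH2:1][C@H:9]2C1CC1`, how far does the barrier differ from one level of theory to another when the optimised structures are kept?

Two bonds have to be made, C11-C9 and C2-C1, and no bond of the drawn molecules breaks outright. C9-C1 drops to a single bond. In the azine ring, C11-N5, C11-N7, N6-C2 and N10-C2 drop to single bonds, while N5-N6 and N7-N10 rise to double bonds. The two-carbon bridge C1 and C9 spans C2 and C11 across the ring, and the product is a bicycle whose three six-membered rings share C2 and C11. C11 carries the methyl group and C9 the cyclopropyl group.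

As drawn, from left to right, this step is a Diels-Alder reaction of an azine with an alkene.

The saddle point and the minima on both sides were optimised at B3LYP-D3(BJ)/def2-SVP in the gas phase. Every other level enters as a single point on those structures. What does each of these levels do to the barrier, and in which direction? What height does the barrier have at each level, and what reaction energy goes with it? Barriers are counted from the separated molecules; unless something else is named they are given in electronic energy, in the gas phase, at B3LYP-D3(BJ)/def2-SVP.

Take the shifts first, each counted from the level of the geometry. The first single point keeps the density functional and replaces the basis set. In electronic energy in the gas phase, the change from B3LYP-D3(BJ)/def2-SVP to B3LYP-D3(BJ)/def2-TZVP//B3LYP-D3(BJ)/def2-SVP raises the barrier, counted from the separated molecules, by 3.5 kcal/mol. A new density functional enters next, with a new basis set as well. In electronic energy in the gas phase, the change from B3LYP-D3(BJ)/def2-SVP to M06-2X/6-311+G(d,p)//B3LYP-D3(BJ)/def2-SVP moves the barrier, counted from the separated molecules, by 0.8 kcal/mol, which counts as about the same. That density functional stays for the next single point, and the basis set is replaced once again. In electronic energy in the gas phase, the change from B3LYP-D3(BJ)/def2-SVP to M06-2X/def2-TZVP//B3LYP-D3(BJ)/def2-SVP raises the barrier, counted from the separated molecules, by 3.5 kcal/mol. A third density functional comes in with that same basis set. In electronic energy in the gas phase, the change from B3LYP-D3(BJ)/def2-SVP to PBE0-D3(BJ)/def2-TZVP//B3LYP-D3(BJ)/def2-SVP moves the barrier, counted from the separated molecules, by 0.6 kcal/mol, which counts as about the same. The last single point returns to the basis set of the geometry's own level and brings in a fourth density functional. In electronic energy in the gas phase, the change from B3LYP-D3(BJ)/def2-SVP to ωB97X-D/def2-SVP//B3LYP-D3(BJ)/def2-SVP raises the barrier, counted from the separated molecules, by 2.6 kcal/mol.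

With the shifts in hand, the heights come in the same order of levels, headed by the level of the geometry. Keeping the structures of the saddle point and of the minima on both sides as B3LYP-D3(BJ)/def2-SVP gave them, the barrier in electronic energy above the separated molecules in the gas phase is 10.0 kcal/mol at B3LYP-D3(BJ)/def2-SVP, 13.5 kcal/mol at B3LYP-D3(BJ)/def2-TZVP, 10.7 kcal/mol at M06-2X/6-311+G(d,p), 13.5 kcal/mol at M06-2X/def2-TZVP, 9.4 kcal/mol at PBE0-D3(BJ)/def2-TZVP and 12.6 kcal/mol at ωB97X-D/def2-SVP.

Now the reaction energies, in that order again. For `Cc1nncnn1` and `C=CC1CC1` going to `C[C@]12N=N[C@H](C[C@H]1C1CC1)N=N2`, the level of the geometry brings a reaction energy in electronic energy between the separate, relaxed molecules of the two sides at B3LYP-D3(BJ)/def2-SVP in the gas phase that comes to -22.2 kcal/mol. The change of basis set alone gives a reaction energy in electronic energy between the separate, relaxed molecules of the two sides at B3LYP-D3(BJ)/def2-TZVP//B3LYP-D3(BJ)/def2-SVP in the gas phase that comes to -16.9 kcal/mol. The pair of single points that share a density functional stands at a reaction energy in electronic energy between the separate, relaxed molecules of the two sides at M06-2X/6-311+G(d,p)//B3LYP-D3(BJ)/def2-SVP in the gas phase that comes to -26.7 kcal/mol and a reaction energy in electronic energy between the separate, relaxed molecules of the two sides at M06-2X/def2-TZVP//B3LYP-D3(BJ)/def2-SVP in the gas phase that comes to -23.3 kcal/mol. The remaining two single points yield a reaction energy in electronic energy between the separate, relaxed molecules of the two sides at PBE0-D3(BJ)/def2-TZVP//B3LYP-D3(BJ)/def2-SVP in the gas phase that comes to -27.7 kcal/mol and a reaction energy in electronic energy between the separate, relaxed molecules of the two sides at ωB97X-D/def2-SVP//B3LYP-D3(BJ)/def2-SVP in the gas phase that comes to -28.0 kcal/mol.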